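`COc1c[c:8]([N:4]=[N+:6]=[N-:3])[n:5]cn1`

Look at the reactant as drawn, and start at C8. The azido group sits there, with N4 bonded to that carbon and N3 at the far end of the chain. What stands next to C8 in the ring? Ring nitrogen N5 does. The methoxy group stands on the ring carbon opposite N5. You can write the whole step as `COc1c[c:8]([N:4]=[N+:6]=[N-:3])[n:5]cn1>>COc1c[c:8]2[n:4][n:6][n:3][n:5]2cn1`. One new bond is drawn, N5-N3. The product carries a five-membered ring fused to the six-membered one. As drawn, from left to right, this step is an azide-tetrazole ring closure.

What would you expect from these structures alone? The forecaster reasoned that the barrier would be set mainly by bending the azide as the lone pair of N5 approached. It thought the methoxy group should feed electron density to N5 and trim the barrier slightly. The forecaster argued that the closed form should gain a new ring and a new bond at the cost of that lone pair. It expected the step to release energy.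

So how high is the climb? Energies are given in electronic energy at ωB97M-V/def2-TZVP//B3LYP-D3(BJ)/def2-SVP in the gas phase, unless something else is named, and a barrier is counted from the reactant at its lowest located minimum. The calculation arrives at a barrier of 22.0 kcal/mol in electronic energy above the reactant at its lowest located minimum at ωB97M-V/def2-TZVP//B3LYP-D3(BJ)/def2-SVP in the gas phase. The blind forecast of 20.0 kcal/mol for the barrier in electronic energy above the reactant at its lowest located minimum at ωB97M-V/def2-TZVP//B3LYP-D3(BJ)/def2-SVP in the gas phase lies 2.0 kcal/mol under the calculated value and counts as a hit.

From where do you count? Take the minimum at the reactant end of the path as your starting point, and you arrive at a barrier of 22.0 kcal/mol in electronic energy above the minimum at the reactant end of the path at ωB97M-V/def2-TZVP//B3LYP-D3(BJ)/def2-SVP in the gas phase.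

What do other levels make of the same geometries? The barrier in electronic energy above the reactant at its lowest located minimum in the gas phase, always with the saddle point and the minima on both sides as optimised at B3LYP-D3(BJ)/def2-SVP, comes to 22.4 kcal/mol at B3LYP-D3(BJ)/def2-SVP, 22.3 kcal/mol at B3LYP-D3(BJ)/def2-TZVP, 25.5 kcal/mol at M06-2X/def2-TZVP, 21.7 kcal/mol at PBE0-D3(BJ)/def2-TZVP and 22.0 kcal/mol at ωB97M-V/def2-TZVP. Now take them one at a time against the geometry's own level. Going from B3LYP-D3(BJ)/def2-SVP to B3LYP-D3(BJ)/def2-TZVP//B3LYP-D3(BJ)/def2-SVP, in electronic energy in the gas phase, moves the barrier, counted from the reactant at its lowest located minimum, by 0.1 kcal/mol, which counts as about the same. Next, going from B3LYP-D3(BJ)/def2-SVP to PBE0-D3(BJ)/def2-TZVP//B3LYP-D3(BJ)/def2-SVP, in electronic energy in the gas phase, moves the barrier, counted from the reactant at its lowest located minimum, by 0.7 kcal/mol, which counts as about the same. The third comparison is this one: going from B3LYP-D3(BJ)/def2-SVP to M06-2X/def2-TZVP//B3LYP-D3(BJ)/def2-SVP, in electronic energy in the gas phase, raises the barrier, counted from the reactant at its lowest located minimum, by 3.1 kcal/mol.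

And if you surround the molecule with a continuum? Going from the gas phase to a conductor-like polarizable continuum model of acetonitrile at B3LYP-D3(BJ)/def2-SVP, in electronic energy, lowers the barrier, counted from the reactant at its lowest located minimum, by 1.3 kcal/mol. With the second model of that solvent, going from the gas phase to the SMD (solvation model based on density) continuum model of acetonitrile at B3LYP-D3(BJ)/def2-SVP, in electronic energy, lowers the barrier, counted from the reactant at its lowest located minimum, by 2.2 kcal/mol. Turn to the other solvent, and going from the gas phase to a conductor-like polarizable continuum model of toluene at B3LYP-D3(BJ)/def2-SVP, in electronic energy, moves the barrier, counted from the reactant at its lowest located minimum, by 0.6 kcal/mol, which counts as about the same. For its second model, going from the gas phase to the SMD (solvation model based on density) continuum model of toluene at B3LYP-D3(BJ)/def2-SVP, in electronic energy, lowers the barrier, counted from the reactant at its lowest located minimum, by 1.5 kcal/mol.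

Where does the step lead? The path closes with a reaction energy in electronic energy between the minima at the two ends of the path at ωB97M-V/def2-TZVP//B3LYP-D3(BJ)/def2-SVP in the gas phase that comes to 3.0 kcal/mol. You also have a reaction energy in electronic energy between the separate, relaxed molecules of the two sides at ωB97M-V/def2-TZVP//B3LYP-D3(BJ)/def2-SVP in the gas phase that comes to 3.0 kcal/mol. The geometry's own level offers a reaction energy in electronic energy between the minima at the two ends of the path at B3LYP-D3(BJ)/def2-SVP in the gas phase that comes to 7.5 kcal/mol. The blind forecast of -5.0 kcal/mol for the reaction energy in electronic energy between the separate, relaxed molecules of the two sides at ωB97M-V/def2-TZVP//B3LYP-D3(BJ)/def2-SVP in the gas phase lies 8.0 kcal/mol under the calculated value.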